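Look at the bonds to be made and broken in `COC(=O)[c:5]1nc[cH:9][n:4][n:6]1.Fc1ccc([C:2]#[CH:8])cc1>>COC(=O)[c:5]1nc[cH:9][c:2](-c2ccc(F)cc2)[cH:8]1.[N:4]#[N:6]`: C5-C8 and C9-C2 form, while C5-N6 and N4-C9 break.

As drawn, from left to right, this step is a Diels-Alder reaction of a triazine or pyridazine with an alkyne in which dinitrogen leaves in the same kinetic step.

From the saddle point the path followed at this level leads down to the aromatic ring and dinitrogen and passes the bicyclic adduct's geometry without stopping at a minimum.

What are the two molecules you start from? On the left stands `COC(=O)[c:5]1nc[cH:9][n:4][n:6]1`, a six-membered ring with three nitrogen atoms. Read round it and you pass C5, an unlabelled nitrogen, an unlabelled carbon with its hydrogen, C9, N4 and N6, and then you are back at C5. Where are the reacting carbons? C5 and C9 stand across the ring from each other, and N4 and N6, bonded to each other, bridge them on one side. What sits on them? C5 carries the methyl ester group, and C9 carries a hydrogen.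

The partner, `[CH:8]#[C:2]c1ccc(F)cc1`, is a terminal alkyne with a triple bond between C2 and C8. C8 carries a hydrogen, and C2 carries a phenyl ring with fluorine at its para position.

What do you have at the end? You have a new six-membered ring, the pyridine `COC(=O)[c:5]1[cH:8][c:2](-c2ccc(F)cc2)[cH:9]cn1`, in which C8 links C5 to C2 and C2, with its fluorophenyl ring, is bonded to C9. N4 and N6 have left as `N#N`, joined by a triple bond.

On geometries from B3LYP-D3(BJ)/def2-SVP throughout: electronic energies in the gas phase, with barriers from the separated molecules.

From B3LYP/def2-SVP to B3LYP-D3(BJ)/def2-SVP this step's barrier goes from 27.2 kcal/mol to 17.6 kcal/mol: by -9.6 kcal/mol.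

In its class the 296 steps computed alike have a median move of -10.0 kcal/mol; eight of ten are found in the span from -11.9 kcal/mol to -8.5 kcal/mol: this step lies inside that span.

The barrier at B3LYP-D3(BJ)/def2-SVP of a next step computed alike is estimated by its barrier at B3LYP/def2-SVP with the class's median added, give or take 1.9 kcal/mol: in eight of ten cases or more a counted step stayed within the allowance.

This step's own barriers, 27.2 kcal/mol at B3LYP/def2-SVP and 17.6 kcal/mol at B3LYP-D3(BJ)/def2-SVP, differ by 9.6 kcal/mol; the sum comes to 17.2 kcal/mol with the median, 0.4 kcal/mol away: within the allowance.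

This step is not among the 296 steps counted.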